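The question: along what path, and over what barrier, does the reaction `CC(C)(C)[C:4]1=[CH:7][C@@H:1](C)[C:3](=[O:2])[CH2:6]1>>CC(C)(C)[C:4](/[CH:7]=[CH:1]\C)=[CH2:6].[C-:3]#[O+:2]` run?

The answer starts at the substituents. C1 carries a methyl group and one hydrogen, and it is bonded to the carbonyl carbon C3 and to the alkene carbon C7. C6 is a methylene that stands between C3 and C4. C4 bears the tert-butyl group and shares the ring double bond with C7, which carries one hydrogen. O2 sits on C3 as the carbonyl oxygen. The ketone `C[C@@H]1C=C(C(C)(C)C)CC1=O` is a five-membered ring. The right-hand side holds two species, the diene `C=C(/C=C\C)C(C)(C)C` and carbon monoxide `[C-]#[O+]`.

The step drawn here, read from left to right, is a cheletropic loss of carbon monoxide from a cyclic ketone to a diene.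

Reading the two sides against each other, C1-C3 breaks and C6-C3 breaks, which sets C3 free with O2. C1-C7 rises to a double bond. C4-C6 rises to a double bond. C7-C4 drops to a single bond. C3-O2 goes from the double bond of the ketone to the triple bond drawn for carbon monoxide. The four carbons C6, C4, C7 and C1 make up the diene as drawn. The methyl group stays on C1 and the tert-butyl group stays on C4, so neither group takes part in a bond that changes.

The forecaster reasoned that both bonds to C3 would break in one concerted event. It expected no intermediate and a path that would run in a single stage over one saddle. The two bonds were not expected to be equivalent. The forecaster reasoned that the methyl group on C1 would stabilize developing radical or allylic character there. It expected the bare methylene at C6 to give less of that help, and it guessed that C1-C3 would therefore change before C6-C3. The forecaster thought that losing carbon monoxide from the ring would demand substantial reorganization. It reasoned that diene conjugation and free carbon monoxide would only partly repay that cost, and it judged the height of the barrier from this. The forecaster concluded that the transition state would be central.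

With these expectations in place, the path can be followed from the ketone toward the diene. Two conventions apply from here on. Energies are given in electronic energy at B3LYP-D3(BJ)/def2-SVP in the gas phase, unless something else is named, and a barrier is counted from the minimum at the reactant end of the path. For the bonds, by bond order is meant the Wiberg bond order in the IAO basis.

The atoms to watch are C3 and its two ring neighbours, C1 and C6, and the two lengths that join them. On the climb, at 4% of the stretch of the path in which the bonds change the electronic energy at B3LYP-D3(BJ)/def2-SVP in the gas phase is 19.2 kcal/mol above the minimum at the reactant end of the path, with C1-C3 at 1.62 Å (bond order 0.89), C6-C3 at 1.64 Å (0.89).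

The next place to look is the top of the climb, where the same two bonds are again the ones to read. At 54% of that stretch the energy is 58.6 kcal/mol, with C1-C3 at 2.13 Å (bond order 0.38), C6-C3 at 2.18 Å (0.37). At 54% of that stretch the path is not yet at its end: the energy there lies 28.4 kcal/mol above the minimum at the product end of the path. Next comes a reaction energy in electronic energy between the minima at the two ends of the path at B3LYP-D3(BJ)/def2-SVP in the gas phase that comes to 30.2 kcal/mol.

Where on the stretch does the saddle point stand? The transition state lies at 54% of the stretch of the path in which the bonds change. The blind forecast that the transition state would be central does not hold: judged by how far the bond changes have come, the transition state is late.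

What does the climb to it cost? The step has a barrier of 58.6 kcal/mol in electronic energy above the minimum at the reactant end of the path at B3LYP-D3(BJ)/def2-SVP in the gas phase. Beside it stands a barrier of 62.1 kcal/mol in electronic energy above the minimum at the reactant end of the path at ωB97M-V/def2-TZVP//B3LYP-D3(BJ)/def2-SVP in the gas phase. On the height, the blind forecast of 48.0 kcal/mol for the barrier in electronic energy above the minimum at the reactant end of the path at B3LYP-D3(BJ)/def2-SVP in the gas phase was 10.6 kcal/mol too low.

Do C1-C3 and C6-C3 change together or one after the other? C1-C3 reaches half of its change at 48% of the stretch of the path in which the bonds change, and C6-C3 reaches half of its change at 46% of that stretch. The blind forecast that C1-C3 would change before C6-C3 along the path stays open: the calculation does not settle it. For the form of the path, the forecast that the path would run in one stage holds: along the path the bonds change in one stage.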